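What could the forecaster see? The drawn structures, the list of bonds that change, and the questions. It saw no energy, no length and no bond order. I start from the same place.

The reactant is `Clc1cccc(/[CH:4]=[CH:1]\[O:7][CH2:6][CH:9]=[CH2:8])c1`. I trace the chain. C4 carries the chlorophenyl ring and is doubly bonded to C1. C1 is joined to O7. O7 is joined to C6, C6 to C9, and C9 is doubly bonded to C8. The product is `Clc1cccc([C@H:4]([CH2:8][CH:9]=[CH2:6])[CH:1]=[O:7])c1`. I compare the two drawings. C4-C8 forms. O7-C6 breaks. C1-O7 rises to a double bond, and C6-C9 does likewise. C4-C1 drops to a single bond, and so does C9-C8. Six atoms take part, and bringing C8 up to C4 closes them into a ring of six atoms, in a chair.

Now the forecast. The forecaster reasoned that the aryl ring on C4 would give up part of its conjugation with the double bond on the way up, which it thought would cost some energy. It reasoned that the same ring could spread out radical character arising at C4, and that this should pay the cost back. The chlorine was thought to matter hardly at all at its distance. The forecaster concluded that the barrier should come close to that of the plain parent ether, perhaps slightly under it. On geometry, the forecaster pictured an ether bond stretched past a single bond but still uncut, and it expected the new carbon-carbon bond to be still long. The forecaster argued that making a carbonyl group should release much energy, so it expected an early transition state.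

I turn to the calculation, geometry before energy. The saddle point is a true one, with a single imaginary frequency of 362i cm-1. I take the forming bond. The optimised structure has C4-C8 measuring 2.47 Å at the transition state, against C4-C8 measuring 1.56 Å at the product end of the path. On this distance, the blind forecast of 2.25 Å for C4-C8 at the transition state is 0.22 Å shorter than the calculated value. Next the ether bond. It starts with O7-C6 measuring 1.43 Å at the reactant end of the path, and the saddle point shows O7-C6 measuring 2.01 Å at the transition state. The forecast of 1.95 Å for O7-C6 is 0.06 Å shorter than the calculated value and counts as a hit.

How high is the climb? I need a convention before any energy: what follows is enthalpy at ωB97M-V/def2-TZVP on geometries from B3LYP-D3(BJ)/def2-SVP in the gas phase wherever nothing else is named, with each barrier counted from the reactant at its lowest located minimum. The step ends with a -16.2 kcal/mol reaction energy in enthalpy between the separate, relaxed molecules of the two sides at ωB97M-V/def2-TZVP//B3LYP-D3(BJ)/def2-SVP in the gas phase. The climb itself comes out as a barrier in enthalpy above the reactant at its lowest located minimum at ωB97M-V/def2-TZVP//B3LYP-D3(BJ)/def2-SVP in the gas phase that comes to 29.5 kcal/mol. For that height, the blind forecast of 27.0 kcal/mol for the barrier in enthalpy above the reactant at its lowest located minimum at ωB97M-V/def2-TZVP//B3LYP-D3(BJ)/def2-SVP in the gas phase lies 2.5 kcal/mol under the calculated value.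

One question is left: where on the path does the saddle point stand? Lengths alone will not tell me, and I need bond orders. A word on terms: by bond order is meant the Wiberg bond order in the IAO basis, by charge the IAO charge, at B3LYP-D3(BJ)/def2-SVP. I look at the two bonds in turn. The calculation finds a bond order of 0.25 for C4-C8 at the transition state and a bond order of 0.37 for O7-C6. As progress, C4-C8 has covered 26% of the way to its product bond order, while O7-C6 has covered 60% of the way to its product bond order. In sequence, along the path O7-C6 changes before C4-C8. For the pair, the two forming and breaking bonds have made 43% of their change in bond order on average at the transition state. Concerning the position of the saddle point, the blind forecast that the transition state would be early does not hold: this is a central transition state.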